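As drawn in `N#Cc1cccc([C:5]#[N+:8][O-:3])c1.C[C:4]#[C:1]CO>>C[c:4]1[c:5](-c2cccc(C#N)c2)[n:8][o:3][c:1]1CO`, C5 of the nitrile oxide carries a benzene ring with a cyano group in the meta position, N8 bears the formal positive charge and O3 the formal negative charge. On the alkyne, C4 carries a methyl group and C1 carries a hydroxymethyl group, so neither end carries a hydrogen. The step drawn here, read from left to right, is a 1,3-dipolar cycloaddition of a nitrile oxide to an alkyne. Two bonds form, C5-C4 and O3-C1. The product holds a new ring of five atoms.

From the structures one would expect an internal alkyne to be a poorer partner than a terminal one, because substituents at both ends should get in the way of the approach. The forecaster reasoned that the cyano group would make the dipole slightly more reactive. The forecaster judged that this orientation would be the less hindered of the two. The forecaster expected a barrier typical of a nitrile oxide with a disubstituted alkyne. The forecaster reasoned that the reaction energy would be strongly negative because two pi bonds would give way to two sigma bonds. It expected an alkyne to release still more energy than an alkene would because the isoxazole ring forms directly.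

A convention comes first. Unless the sentence names something else, read every energy as electronic energy at ωB97M-V/def2-TZVP on geometries from B3LYP-D3(BJ)/def2-SVP in the gas phase and every barrier as measured from the separated molecules. The calculation assigns the saddle point a barrier of 13.7 kcal/mol at ωB97M-V/def2-TZVP//B3LYP-D3(BJ)/def2-SVP in the gas phase, in electronic energy, above the separated molecules. The blind forecast of 13.0 kcal/mol for the barrier in electronic energy above the separated molecules at ωB97M-V/def2-TZVP//B3LYP-D3(BJ)/def2-SVP in the gas phase proved 0.7 kcal/mol too low, which counts as a hit.

The same saddle point can be quoted in other kinds of energy. First comes a barrier of 14.7 kcal/mol at ωB97M-V/def2-TZVP//B3LYP-D3(BJ)/def2-SVP in the gas phase, in electronic energy with zero-point energy, above the separated molecules. Then comes a barrier of 14.1 kcal/mol at ωB97M-V/def2-TZVP//B3LYP-D3(BJ)/def2-SVP in the gas phase, in enthalpy, above the separated molecules. The free energy of activation is the Gibbs energy of the transition state minus that of the chosen reference state, at a stated temperature and standard state. For the free energy, the calculation has a barrier of 28.4 kcal/mol at ωB97M-V/def2-TZVP//B3LYP-D3(BJ)/def2-SVP in the gas phase, in free energy (harmonic, 1 atm), above the separated molecules. The treatment of low modes brings a barrier of 28.8 kcal/mol at ωB97M-V/def2-TZVP//B3LYP-D3(BJ)/def2-SVP in the gas phase, in free energy (low modes after Grimme, 1 atm), above the separated molecules. Changing the standard state gives a barrier of 26.5 kcal/mol at ωB97M-V/def2-TZVP//B3LYP-D3(BJ)/def2-SVP in the gas phase, in free energy (harmonic, 1 M), above the separated molecules. The same standard state with the low-mode treatment gives a barrier of 26.9 kcal/mol at ωB97M-V/def2-TZVP//B3LYP-D3(BJ)/def2-SVP in the gas phase, in free energy (low modes after Grimme, 1 M), above the separated molecules.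

All of these barriers start from the separated molecules. The minimum at the reactant end of the path offers a second starting point, the complex of the two partners. That zero brings a barrier of 22.4 kcal/mol at ωB97M-V/def2-TZVP//B3LYP-D3(BJ)/def2-SVP in the gas phase, in electronic energy, above the complex of the two partners. The free energy on this count is a barrier of 23.8 kcal/mol at ωB97M-V/def2-TZVP//B3LYP-D3(BJ)/def2-SVP in the gas phase, in free energy (harmonic, 1 atm), above the complex of the two partners.

Now to where the step leads. The path ends on a reaction energy of -75.7 kcal/mol at ωB97M-V/def2-TZVP//B3LYP-D3(BJ)/def2-SVP in the gas phase, in electronic energy, between the minima at the two ends of the path. The step also shows a reaction energy of -67.7 kcal/mol at B3LYP-D3(BJ)/def2-SVP in the gas phase, in electronic energy, between the minima at the two ends of the path. The separate molecules show a reaction energy of -84.1 kcal/mol at ωB97M-V/def2-TZVP//B3LYP-D3(BJ)/def2-SVP in the gas phase, in electronic energy, between the separate, relaxed molecules of the two sides. The blind forecast of -66.0 kcal/mol for the reaction energy in electronic energy between the separate, relaxed molecules of the two sides at ωB97M-V/def2-TZVP//B3LYP-D3(BJ)/def2-SVP in the gas phase proved 18.1 kcal/mol too high.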